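Start with what the drawing shows. In `N#C[C:4]#[N+:2][O-:7]` a cyano group sits on C4, C4 is drawn triply bonded to N2, and N2 carries a formal positive charge next to the negative O7. In `O=C/[CH:1]=[CH:9]/Cl` the double bond C9-C1 has a formyl group on C1 and a chlorine on C9. The whole step is `N#C[C:4]#[N+:2][O-:7].O=C/[CH:1]=[CH:9]/Cl>>N#C[C:4]1=[N:2][O:7][C@H:1](C=O)[C@H:9]1Cl`.

What has to happen? Two bonds form. C4-C9 closes on the chlorine-bearing carbon, and O7-C1 closes on the carbon that bears the formyl group. The bond C4-N2 drops to a double bond, and C9-C1 drops to a single bond. The product `N#C[C:4]1=[N:2][O:7][C@H:1](C=O)[C@H:9]1Cl` is drawn with one ring of five members, made of C4, N2, O7, C1 and C9. At the saddle point the reacting atoms form a ring of five atoms, and the carbonyl of the formyl group lies s-cis to the reacting double bond C9-C1. All the geometries, the saddle point's and those of the minima on both sides, were optimised at B3LYP-D3(BJ)/def2-SVP in the gas phase; each further level is a single point on them.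

A drawing carries no energy. How high is the barrier, and from where is it counted? A convention has to be fixed before any value means something: what follows is electronic energy at B3LYP-D3(BJ)/def2-SVP in the gas phase wherever nothing else is named, with each barrier counted from the separated molecules. With that settled, the optimisation's own level yields a barrier in electronic energy above the separated molecules at B3LYP-D3(BJ)/def2-SVP in the gas phase that comes to 11.2 kcal/mol. How does the product side stand against the two starting molecules? The same treatment comes to a -34.7 kcal/mol reaction energy in electronic energy between the separate, relaxed molecules of the two sides at B3LYP-D3(BJ)/def2-SVP in the gas phase.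

One value at one level is one value. What does the neighbouring level say of this saddle point? Here the single points give a barrier in electronic energy above the separated molecules at B3LYP/def2-SVP//B3LYP-D3(BJ)/def2-SVP in the gas phase that comes to 18.2 kcal/mol. As for the difference, going from B3LYP-D3(BJ)/def2-SVP to B3LYP/def2-SVP//B3LYP-D3(BJ)/def2-SVP, in electronic energy in the gas phase, raises the barrier, counted from the separated molecules, by 7.1 kcal/mol. For the reaction as a whole this level has a -28.5 kcal/mol reaction energy in electronic energy between the separate, relaxed molecules of the two sides at B3LYP/def2-SVP//B3LYP-D3(BJ)/def2-SVP in the gas phase.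

What of the remaining level, with another name in both of its parts? Its single points return a barrier in electronic energy above the separated molecules at M06-2X/6-31G(d)//B3LYP-D3(BJ)/def2-SVP in the gas phase that comes to 14.2 kcal/mol. The energy of reaction is a -47.3 kcal/mol reaction energy in electronic energy between the separate, relaxed molecules of the two sides at M06-2X/6-31G(d)//B3LYP-D3(BJ)/def2-SVP in the gas phase. How far does its barrier stand from the number found at the geometry's own level? On that point, going from B3LYP-D3(BJ)/def2-SVP to M06-2X/6-31G(d)//B3LYP-D3(BJ)/def2-SVP, in electronic energy in the gas phase, raises the barrier, counted from the separated molecules, by 3.1 kcal/mol.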